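What does it cost to close the ring in this step, and what does the top of the climb look like? Here is the reaction as drawn: `COC(=O)[C:6](C#N)=[N+:1]=[N-:9].COC[C:7](C)=[S:5]>>COC[C@@:7]1(C)[N:9]=[N:1][C@@:6](C#N)(C(=O)OC)[S:5]1`. As drawn, from left to right, this step is a 1,3-dipolar cycloaddition of a diazo compound to a thiocarbonyl group. Partner A is `COC(=O)[C:6](C#N)=[N+:1]=[N-:9]`, which bears N1, C6 and N9, and partner B is `COC[C:7](C)=[S:5]`, which bears S5 and C7.

Read the drawing with me. C6 carries an ester group and a cyano group, and N1 links C6 to N9. C7 carries a methyl group and a methoxymethyl group, and S5 is doubly bonded to it. In the product C6 is bonded to S5 and N9 to C7, so two bonds form, and a ring of five atoms closes: C6, N1, N9, C7 and S5. C6-N1 drops to a single bond, and S5-C7 drops to a single bond.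

One convention before you go on: by bond order is meant the Wiberg bond order in the IAO basis, by charge the IAO charge. Now, what must you ask? Which of the two new bonds has come further at the transition state? Where does that point lie between reactants and product? Which partner gives up electrons? And what does it cost to bend each partner into shape?

Go to the transition state, which has a single imaginary frequency of 359i cm-1. How long are the two new bonds there? The optimised structure has 2.43 Å for C6-S5 and 2.07 Å for N9-C7 at the transition state. The path ends with a C6-S5 distance of 1.85 Å at the product end of the path and an N9-C7 distance of 1.47 Å. How far has each bond come? You read a C6-S5 bond order of 0.34 at the transition state and an N9-C7 bond order of 0.40. C6-S5 has made 36% of its change in bond order, and N9-C7 has made 40% of its change in bond order. At the transition state, N9-C7 and C6-S5 are about equally far along. Where does that put the structure on the path? The two forming bonds have made 38% of their change in bond order on average at the transition state, and the saddle point is early. How many stages does the path have? Along the path the bonds change in one stage.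

Which partner gives up electrons? Partner A has given up 0.05 e of charge at the transition state, and partner B has taken up 0.05 e of charge at the transition state. At C6 you find -0.14 e on C6 at the reactant end of the path against -0.04 e on C6 at the transition state.

Now the climb itself. Energies are given in electronic energy at B3LYP-D3(BJ)/def2-SVP in the gas phase and a barrier is counted from the separated molecules, unless something else is named. What does it cost to bend each partner? In the calculation, the electronic distortion energy of partner B at B3LYP-D3(BJ)/def2-SVP in the gas phase, 9.0 kcal/mol, is smaller than that of partner A, 22.4 kcal/mol. Does the attraction between the bent partners pay that back? The 22.4 kcal/mol of electronic energy to distort partner A, the 9.0 kcal/mol of electronic energy to distort partner B and the electronic interaction energy of -23.4 kcal/mol between them add up to the barrier of 8.0 kcal/mol in electronic energy above the separated molecules at B3LYP-D3(BJ)/def2-SVP in the gas phase. And where does the step end? The calculation gives a -20.0 kcal/mol reaction energy between the separate, relaxed molecules of the two sides, in electronic energy at B3LYP-D3(BJ)/def2-SVP in the gas phase.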